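`COc1ncc(Cl)[c:2]([N:10]2[CH2:3][C@H:7]([CH3:5])[C@@H:6]([O:1]c3ccc(N4N=C(C(F)(F)F)[C@@H](C)[C@@H]4CC(=O)O)cc3)[CH2:9][CH2:8]2)[cH:4]1`

A: What stays the same on both sides of this step is the whole list of bonds: the chloropyridine stays on N10, the aryl ether stays on C6, the methyl group stays on C7, and the pyrazoline acid tail stays at the far end of the benzene ring.

B: The stereocentres at C6 and C7 also stay as drawn. Let us look at the molecule.

A: `COc1ncc(Cl)[c:2]([N:10]2[CH2:3][C@H:7]([CH3:5])[C@@H:6]([O:1]c3ccc(N4N=C(C(F)(F)F)[C@@H](C)[C@@H]4CC(=O)O)cc3)[CH2:9][CH2:8]2)[cH:4]1`

B: N10 bonds to C2 of the pyridine ring, which has a chlorine on the neighbouring carbon and a methoxy group beside the ring nitrogen.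

A: O1 joins C6 to a benzene ring, and the opposite carbon of that benzene ring holds the pyrazoline ring with its acetic acid arm.

B: The moving part runs C8-C9-C6-C7-C3-N10 and closes through N10-C8.

A: What happens here is a piperidine ring passing out of its chair.

B: Where do the substituents on that ring sit?

A: O1 on C6 is equatorial and C5 on C7 is equatorial in the starting chair.

B: Where do the geometries and energies come from?

A: Behind both geometries and energies stands OrbMol v2, a neural network potential.

B: The forecaster saw only the drawing and the motion, and began from a plain saturated carbocycle as the baseline. The forecaster reasoned that N10, flattened by conjugation with the chloropyridine, gave up some torsional stiffness, which pulled the barrier down a little. Against that, the forecaster held that the transition state had to squeeze the torsion about C6-C7, pressing O1 and C5 together or eclipsing them (a mistake, as flattening the ring there turns these trans-diequatorial groups away from each other), and that this pushed the barrier back up. The chlorine beside the point of attachment, the forecaster added, limited how the pyridine ring could rotate while C3 and C8 moved, at a small further cost. In the twist-boat, the forecaster judged, both substituents stayed roughly pseudo-equatorial, with no large new clash. The forecaster treated the pyrazoline acid tail as a spectator, too far away to reach the ring.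

A: Now for the calculation.

B: What stands behind it?

A: The potential aims to copy ωB97M-V/def2-TZVPD.

B: What did the ring do along the path?

A: From the chair the ring moves to a twist-boat. In the chair the total pucker of the ring is 0.56 Å, at the saddle point 0.57 Å, in the twist-boat 0.77 Å.

B: What happened at N10 on the way?

A: The sum of the three bond angles at N10 goes from about 350° in the chair to 360° in the transition state and to about 355° in the twist-boat. At the transition state the tilt about C2-N10, counted from flat, comes to about 15°.

B: And the energy?

A: Numbers mean gas-phase electronic energy, counted from the starting form. The path takes a climb of 9.6 kcal/mol to the saddle point. The path was traced from a single initial conformer.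

B: The guess of 10.3 kcal/mol for the barrier proved 0.7 kcal/mol too high.

A: The same path gives 7.4 kcal/mol for the reverse step. The end lies 2.2 kcal/mol above the start.

B: On end minus start the forecaster said 5.6 kcal/mol, which is 3.4 kcal/mol too high.

A: The opposite chair lies beyond this step and was not calculated.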